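In `CC=[C:7]=[O:1].CC(C)(C)[CH:9]=[C:4]=O>>C/C=[C:7]1/[O:1][C:4](=O)[C@@H:9]1C(C)(C)C`, the groups beside the reacting atoms can be read off the drawing: a methyl group and a hydrogen sit on the carbon next to C7, and a tert-butyl group and a hydrogen sit on C9.

The step drawn here, read from left to right, is a [2+2] cycloaddition of two ketenes to a 4-alkylidene beta-lactone (the diketene type).

The molecule `CC=[C:7]=[O:1]` is the methyl-bearing ketene. Its chain runs from the methyl group through a carbon with one hydrogen to C7, and C7 carries O1 by a double bond. The molecule `CC(C)(C)[CH:9]=[C:4]=O` is the tert-butyl-bearing ketene. Here C9 holds the tert-butyl group and one hydrogen, C4 is the central carbon of the ketene unit, and an unlabelled oxygen stands on C4. Neither C7 nor C4 carries a hydrogen. Both molecules are neutral as drawn, and so is the product.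

The two partners offer different atoms. One offers its central carbon C7 and its oxygen O1; the other offers its substituted end C9 and its central carbon C4. The unlabelled oxygen on C4 receives no new bond. Two bonds form. C9-C7 forms between the carbon with the tert-butyl group and the central carbon of the methyl-bearing ketene, and C4-O1 forms between the central carbon of the tert-butyl-bearing ketene and the oxygen of its partner. C9-C4 drops to a single bond, and C7-O1 drops to a single bond.

The new ring in `C/C=[C:7]1/[O:1][C:4](=O)[C@@H:9]1C(C)(C)C` has four atoms: C7, O1, C4 and C9. C4 now bears the carbonyl oxygen, C9 is a stereocentre as drawn, and C7 bears an exocyclic double bond to the carbon that holds the methyl group.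

Counted from the separated molecules; in this class two molecules meet at the saddle point; all at B3LYP-D3(BJ)/def2-SVP in the gas phase, the geometries and harmonic frequencies too. Zero-point energy is what a molecule's vibrations keep at absolute zero; a barrier takes in its change from starting point to saddle point. A correction of +1.5 kcal/mol leads from 18.0 kcal/mol in electronic energy to 19.5 kcal/mol with zero-point energy. 272 reactions counted for the class: a median correction of +1.3 kcal/mol, four in five between +0.8 kcal/mol and +1.9 kcal/mol. Adding 1.3 kcal/mol to the electronic barrier of each of these reactions gave the one with zero-point energy to within 0.6 kcal/mol in at least four cases in five: the margin to keep. 18.0 kcal/mol plus 1.3 kcal/mol makes 19.3 kcal/mol; computed: 19.5 kcal/mol; the gap, 0.2 kcal/mol, lies inside the margin.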